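Let us start where the forecaster started, with nothing on the board but the two drawn molecules. The forecaster thought at once of a cycloaddition in which a three-atom unit adds across a triple bond. It reasoned that both new bonds would close in one event, though unevenly.

Before we follow that reasoning, let us fix the names. On the board, partner A is `CC(=O)[C:3]#[N+:8][O-:9]`, which bears C3, N8 and O9, and partner B is `[CH:1]#[C:2]C`, which bears C1 and C2. In partner A the acetyl group hangs on C3, and C3, N8 and O9 stand in a row, with the formal positive charge on N8 and the negative one on O9. In partner B the methyl group sits on C2, and C1 bears the hydrogen. Two bonds have to form. C3-C1 forms, O9-C2 forms, and with them a five-membered ring is drawn in the product `CC(=O)c1cc(C)on1`, with the acetyl group and the methyl group on the two carbons next to the heteroatoms.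

Now the argument. The forecaster reasoned that the acetyl group would pull down the empty orbital of the three-atom unit, so that donation from the alkyne into it should be the main interaction. It thought that the methyl group would push the filled orbital of the alkyne up a touch. The forecaster assumed that the weight of the empty orbital would lie on the carbon end, and that the weight of the filled alkyne orbital would lie on the terminal carbon. The forecaster concluded that the carbon-carbon contact should be the tighter one at the saddle point, and that the oxygen-carbon contact should be the longer one.

For the height of the climb, the forecaster argued that the acyl group should ease the reaction, while the alkyne was thought to get only weak help from its methyl group. It reasoned that part of the entropy would already be paid in the complex, and that the thermal correction should add something on top. As to position, the forecaster pictured both new bonds still stretched beyond their product lengths and both fragments still close to linear, so it expected an early transition state.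

Now we turn to the optimised saddle point, where the reacting atoms form a ring of five atoms. We begin with the carbon-carbon contact, for which the geometry has a C3-C1 distance of 2.15 Å at the transition state. The forecast of 2.15 Å for C3-C1 is exactly the calculated value and counts as a hit. Across the ring, the other contact shows an O9-C2 distance of 2.73 Å. For this second length, the forecast of 2.45 Å for O9-C2 is 0.28 Å shorter than the calculated value. For scale, we write next to them the lengths of the finished ring, a C3-C1 distance of 1.43 Å at the product end of the path and an O9-C2 distance of 1.36 Å.

Lengths are one measure of how far things have come; bond orders are another. A word on terms: by bond order is meant the Wiberg bond order in the IAO basis, by charge the IAO charge, at B3LYP-D3(BJ)/def2-SVP. Counted this way, C3-C1 has made 21% of its change in bond order at the transition state, and O9-C2 has made 11% of its change in bond order. Across both, the two forming bonds have made 16% of their change in bond order on average. On the question of where the saddle point sits on the path, the blind forecast that the transition state would be early holds: this is an early transition state.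

What does it cost to reach this geometry? We need a convention here: barriers are counted from the complex of the two partners; unless something else is named they are given in free energy (low modes after Grimme, 1 M), in the gas phase, at M06-2X/def2-TZVP//B3LYP-D3(BJ)/def2-SVP. Splitting the electronic energy between the fragments, we find that the 14.8 kcal/mol of electronic energy to distort partner A, the 2.9 kcal/mol of electronic energy to distort partner B and the electronic interaction energy of -12.5 kcal/mol between them add up to the barrier of 5.2 kcal/mol in electronic energy above the separated molecules at B3LYP-D3(BJ)/def2-SVP in the gas phase. The orbital energies of the fragments go on the board beside this: the gap from the HOMO of partner B to the LUMO of partner A at B3LYP-D3(BJ)/def2-SVP, 5.0 eV, is smaller than the gap from the HOMO of partner A to the LUMO of partner B at B3LYP-D3(BJ)/def2-SVP, 8.9 eV. In charge, partner A has taken up 0.08 e of charge at the transition state.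

That leaves the climb itself. From the complex to the saddle point the calculation arrives at a barrier of 16.4 kcal/mol in free energy (low modes after Grimme, 1 M) above the complex of the two partners at M06-2X/def2-TZVP//B3LYP-D3(BJ)/def2-SVP in the gas phase. Set against this number, the blind forecast of 16.0 kcal/mol for the barrier in free energy (low modes after Grimme, 1 M) above the complex of the two partners at M06-2X/def2-TZVP//B3LYP-D3(BJ)/def2-SVP in the gas phase lies 0.4 kcal/mol under the calculated value and counts as a hit.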